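In `COc1ccc([C:7](=[CH2:6])[CH2:9][O:8][S@@:4](C)=O)cc1>>COc1ccc([C:7]([CH2:6][S@:4](C)(=O)=[O:8])=[CH2:9])cc1`, C6-S4 has to be made and C9-O8 has to be broken: what does that leave on each side of the arrow?

As drawn, from left to right, this step is a [2,3] rearrangement of an allyl sulfinate to an allyl sulfone.

Let us take the left-hand molecule atom by atom. Its carbon chain runs C6, C7, C9. C6 is a terminal methylene, joined by a double bond to C7. C7 carries a para-methoxyphenyl ring and is joined by a single bond to C9, a methylene. C9 is bonded to O8, and O8 is bonded to S4. S4 has three neighbours in this drawing: O8, a methyl group and an unlabelled oxygen held by a double bond.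

Now the right-hand molecule. C9 is the terminal methylene here, and C6 is the methylene that stands between C7 and S4. The sulfur atom has four neighbours in this drawing: C6, the methyl group, O8 and the unlabelled oxygen, with a double bond to each of the two oxygens. O8 has S4 as its only neighbour.

Three further bonds change their drawn order. C7-C9 rises to a double bond. C6-C7 drops to a single bond. O8-S4 rises to a double bond. The reacting atoms are C6, C7, C9, O8 and S4, and at the transition state they form a ring of five atoms.

The energies are electronic, in the gas phase; one set of geometries, optimised at B3LYP-D3(BJ)/def2-SVP, serves both levels; by reaction energy is meant the difference between the reactant and the product, each at its lowest located minimum. This step's reaction energy reads 4.0 kcal/mol at B3LYP-D3(BJ)/def2-SVP and -11.9 kcal/mol at B3LYP-D3(BJ)/def2-TZVP: the reaction energy shifts by -15.9 kcal/mol; the reaction energy's sign turns between the two levels. In this class, with 97 steps counted, the median shift is -14.5 kcal/mol, with eight of ten between -15.4 kcal/mol and -13.2 kcal/mol; this step is among those counted and lies under that span. On a further step of the class, take 14.5 kcal/mol off the value at B3LYP-D3(BJ)/def2-SVP, and the result estimates that step's reaction energy at B3LYP-D3(BJ)/def2-TZVP, with a margin of 1.3 kcal/mol, as far as that span reaches from the median; the margin is on the shift between the two levels alone, not on how accurate either level is. On this step: 4.0 kcal/mol less 14.5 kcal/mol gives -10.5 kcal/mol, against -11.9 kcal/mol at B3LYP-D3(BJ)/def2-TZVP, a gap of 1.4 kcal/mol, outside the margin.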